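The bonds that have to be broken in `c1coc([C:9]2=[CH:3][CH2:4][C:8](=[O:1])[CH2:2]2)n1>>[O+:1]#[C-:8].c1coc([C:9]([CH:3]=[CH2:4])=[CH2:2])n1` are C4-C8 and C2-C8, and no bond is drawn as forming. On the left stands the ketone `[O:1]=[C:8]1[CH2:4][CH:3]=[C:9](c2ncco2)[CH2:2]1`; on the right stand carbon monoxide `[C-:8]#[O+:1]` and the diene `[CH2:4]=[CH:3][C:9](=[CH2:2])c1ncco1`. The step drawn here, read from left to right, is a cheletropic loss of carbon monoxide from a cyclic ketone to a diene. The ketone contains a five-membered ring of carbon atoms. Going round it from the carbonyl carbon C8, one meets C4, C3, C9 and C2, and C2 is bonded back to C8. C8 carries the carbonyl oxygen O1, and its two other neighbours are the ring carbons C4 and C2. Both of these are methylene carbons, so the two breaking bonds share C8 and end on carbons that bear hydrogens and no other group. The ring's double bond is C3-C9, and each of its atoms is bonded to one of the methylene carbons: C3 to C4, and C9 to C2. C3 bears a single hydrogen. C9 bears the one substituent of the ring, an oxazole ring joined through the carbon that stands between its ring oxygen and its ring nitrogen. The two methylene carbons thus differ as drawn: C4 is next to the carbon with the hydrogen, and C2 is next to the carbon with the oxazole ring. Once C4-C8 and C2-C8 are broken, C8 departs with O1 as carbon monoxide. C8-O1 is drawn double in the ketone and triple in carbon monoxide, where the formal charges are plus on oxygen and minus on carbon. The four ring carbons that stay behind make an open chain running C2, C9, C3, C4. In that chain C3-C9 drops to a single bond, C4-C3 rises to a double bond, and C9-C2 rises to a double bond. C2 and C4 are now the methylene ends of the diene, and C3 and C9 are its inner carbons. C9 still carries the oxazole ring, and the bonds within that ring are drawn alike on both sides of the reaction.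
How far a bond has come means the share that it has made of its change in Wiberg bond order between the path's two ends; energies are electronic, at B3LYP-D3(BJ)/def2-SVP, in the gas phase, counted from the minimum at the reactant end of the path. The step has a barrier of 53.2 kcal/mol and a reaction energy of +31.0 kcal/mol. At the saddle point C4-C8 measures 2.29 Å (bond order 0.32) and C2-C8 measures 2.00 Å (bond order 0.48). At the saddle point the two breaking bonds have come 59% of their way on the mean; its class, 389 steps computed alike, has a median of 58%, with eight of ten from 56% to 60%: this step lies at the upper edge of that span, within a point of its end. These steps split at their median reaction energy, +28.9 kcal/mol: the less uphill half has its saddle points at a median of 57%, the other half at 58%: within a point of each other: in this class the two halves do not part; this step is of the more uphill half. Beside two other classes computed alike, from the most downhill on, each with its median reaction energy and the median of how far the bonds have come at its saddle points: an intramolecular Diels-Alder reaction, 342 steps: -36.4 kcal/mol, 35%; a 1,3-dipolar cycloaddition of a nitrile oxide to an imine, 49 steps: -33.2 kcal/mol, 24%; this step's class, 389 steps: +28.9 kcal/mol, 58%. On a next step of this step's class allow for 2 points to either side of the class's median: eight of ten or more of its steps lie within that. This step's reaction energy is better taken from ωB97M-V/def2-TZVP, which on the same geometries gives +26.5 kcal/mol. At ωB97M-V/def2-TZVP the median reaction energy for this step's class would be about +25 kcal/mol in place of +28.9 kcal/mol.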